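The ring of atoms in which the bonds change at the transition state of `Cl[C:5]#[N+:6][O-:4].O=C1C=CC(=O)[CH:3]=[C:9]1Br>>O=C1C=CC(=O)[C@@H:3]2[C:5](Cl)=[N:6][O:4][C@:9]12Br` has five members: C5, N6 and O4 come from the nitrile oxide, C3 and C9 from the quinone. The nitrile oxide `[O-:4][N+:6]#[C:5]Cl` is a short chain: chlorine on C5, C5 triple-bonded to N6, and N6 joined to O4, with a formal positive charge on N6 and a formal negative charge on O4. The quinone `O=C1C=CC(=O)[C:9](Br)=[CH:3]1` is a six-membered ring with two carbonyl groups and two carbon-carbon double bonds. One of these double bonds, C3-C9, carries a hydrogen on C3 and bromine on C9, and each of its carbons is bonded to a carbonyl carbon. The other double bond has a hydrogen on each of its carbons and stays as drawn.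

The ends of the chain meet the ends of C3-C9: C5 joins C3 and O4 joins C9. So two bonds form, C5-C3 and O4-C9. C3-C9 drops to a single bond and remains as the edge shared by two rings. C5-N6 is a triple bond in the reactant and a double bond in the product. The product `O=C1C=CC(=O)[C@@:9]2(Br)[O:4][N:6]=[C:5](Cl)[C@@H:3]12` carries no formal charges on N6 and O4, and it consists of a new five-membered ring of C3, C5, N6, O4 and C9 fused to the old six-membered ring. In it, C9 holds bromine and O4, C3 keeps its hydrogen, and C5 keeps its chlorine. The two carbonyl groups are drawn unchanged.

How high is the barrier of this step?

Each number in a solvent rests on single points at the gas-phase geometries, in electronic energy at B3LYP-D3(BJ)/def2-SVP, and is set against the gas phase; the barrier is counted from the complex of the two partners; up to 0.5 kcal/mol counts as about the same. The calculation gives a barrier of 9.4 kcal/mol in the gas phase for this step. For acetonitrile, the conductor-like model raises the barrier by 0.5 kcal/mol; SMD raises it by 0.3 kcal/mol: both count as about the same as in the gas phase. For toluene, the conductor-like model raises the barrier by 0.3 kcal/mol; SMD raises it by 0.4 kcal/mol: both count as about the same as in the gas phase. In the conductor-like model the barrier comes out about the same in acetonitrile and in toluene: 0.2 kcal/mol apart. By charge is meant the IAO charge. The labelled atoms are C3 and C9 of the quinone ring and C5, N6 and O4 of the nitrile oxide; at them C5-C3 and O4-C9 form, C3-C9 drops to a single bond, and C5-N6 drops from a triple to a double bond. At the transition state the labelled atoms bear 0.21 e less charge, signs aside, than at the reactant end of the path. Of every 100 steps computed alike whose labelled atoms bear over 0.10 e less charge, signs aside, at the transition state, acetonitrile in the conductor-like model lowers the barrier in 30, leaves it about the same in 35 and raises it in 35: this step is one of the 35 with about the same barrier; in SMD acetonitrile leaves this step's barrier about the same.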